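What could the forecaster see, and what not? It had the structures, the bonds that change, the level and the medium, and it had not one number of the calculation. You start from the same place, so here is the reaction as drawn: `C[N-:2][N+:5]#[C:9]C(F)(F)F.C/[CH:6]=[CH:4]\C1CCC1>>C[N:2]1[N:5]=[C:9](C(F)(F)F)[C@H:6](C)[C@@H:4]1C1CCC1`.

The step drawn here, read from left to right, is a 1,3-dipolar cycloaddition of a nitrile imine to an alkene.

Partner A is `C[N-:2][N+:5]#[C:9]C(F)(F)F`, which bears N2, N5 and C9, and partner B is `C/[CH:6]=[CH:4]\C1CCC1`, which bears C4 and C6. Read partner A from left to right. N2 carries a methyl group and a formal negative charge, N5 carries a formal positive charge, and a triple bond joins N5 to C9, which bears the trifluoromethyl group. Partner B has a double bond between C6 and C4, with a methyl group on C6 and a cyclobutyl ring on C4. Which bonds must form? Two of them, C9-C6 and N2-C4, and they close a five-membered ring. In the product C6-C4 drops to a single bond, and C9-N5 is drawn as a double bond.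

Now reason as the forecaster did. The forecaster reasoned that no bond breaks outright here, so the step should be strongly exothermic. It concluded that the transition state should come early on the path, with the forming bonds still long and the new ring still open.

What about the two new bonds? The forecaster reasoned that the trifluoromethyl group should pull electron density out of the dipole and make C9 the electrophilic end. It expected the richer alkene carbon to reach for C9 and expected C9-C6 to be the shorter of the two at the saddle point. The forecaster judged the N2-C4 approach to be the harder one, given the methyl group on N2 and the cyclobutyl ring on C4; it expected that bond to stay long.

And the barrier? The forecaster thought that a nitrile imine should be a reactive dipole and that the trifluoromethyl group should narrow the orbital gap. Against that, it expected the substituents on both alkene carbons to have to bend away as those carbons pyramidalize. The forecaster concluded on one figure from these two sides.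

Now to the calculation. The path runs in one stage. Take the carbon end of the dipole: the optimised saddle point has a C9-C6 distance of 2.35 Å at the transition state. The forecast of 2.20 Å for C9-C6 was 0.15 Å too short, which counts as a hit. Turn to the nitrogen end, where the same structure has an N2-C4 distance of 2.50 Å. The forecast of 2.50 Å for N2-C4 was exactly right, which counts as a hit. Once the ring has closed, you find a C9-C6 distance of 1.52 Å at the product end of the path and an N2-C4 distance of 1.48 Å.

The next question needs a convention: the charges are IAO charges and the bond orders are of Wiberg's kind, in the IAO basis, at B3LYP-D3(BJ)/def2-SVP. How far have the new bonds come? The saddle point has C9-C6 with a bond order of 0.23 at the transition state and N2-C4 with a bond order of 0.18. Look also at the bonds already present in the partners, where the calculation has C9-N5 with a bond order of 1.99, C6-C4 with a bond order of 1.66 and N2-N5 with a bond order of 1.53. For the pair of new bonds you get a synchronicity of 0.87 at the transition state. Put as progress, C9-C6 stands at 23% of its change in bond order at the transition state, and N2-C4 stands at 18% of its change in bond order. The two forming bonds have made 21% of their change in bond order on average. The blind forecast that the transition state would be early holds: the saddle point is early.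

What about the energy? Unless something else is named, an energy here is an electronic energy at M06-2X/def2-TZVP on geometries from B3LYP-D3(BJ)/def2-SVP in the gas phase and a barrier is counted from the separated molecules. Begin with the price of getting the partners into shape. The electronic distortion energy of partner A at B3LYP-D3(BJ)/def2-SVP in the gas phase, 10.6 kcal/mol, is larger than that of partner B, 4.2 kcal/mol. Opposite that stands an electronic interaction energy of -13.8 kcal/mol between the two distorted partners at the transition state at B3LYP-D3(BJ)/def2-SVP in the gas phase. For the step as a whole the calculation has a reaction energy that comes to -72.6 kcal/mol in electronic energy between the separate, relaxed molecules of the two sides at M06-2X/def2-TZVP//B3LYP-D3(BJ)/def2-SVP in the gas phase.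

And how high is the barrier? One set of structures, the saddle point and the minima on both sides as optimised at B3LYP-D3(BJ)/def2-SVP, gives a barrier in electronic energy above the separated molecules in the gas phase of 5.3 kcal/mol at ωB97X-D/6-311+G(d,p), 7.7 kcal/mol at ωB97X-D/def2-TZVP and 8.3 kcal/mol at M06-2X/def2-TZVP. The blind forecast of 17.0 kcal/mol for the barrier in electronic energy above the separated molecules at M06-2X/def2-TZVP//B3LYP-D3(BJ)/def2-SVP in the gas phase was 8.7 kcal/mol too high.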